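Which ring of atoms carries the bond changes in `C[C@@H](O)[CH2:1][CH:8]=O>>C[C@@H](O)[CH:1]=[C:8]=O.[H][H]`? At the saddle point the reacting atoms C1, H1, H8 and C8 form a ring of four atoms. What changes in this step is this: a hydrogen-hydrogen bond forms, two carbon-hydrogen bonds break and a carbon-carbon single bond becomes a double bond; the class of this step holds steps that start from one molecule, taken from two public data sets and computed anew, that share one pattern of such changes with it. In the steps of one class the same bonds change and the same ones share an atom; the members have at most 9 non-hydrogen atoms.

What is the starting molecule? `C[C@@H](O)[CH2:1][CH:8]=O` is a beta-hydroxy aldehyde with a chain of four carbons: a methyl group, a stereocentre bearing the hydroxyl group and one hydrogen, the methylene carbon C1 and the aldehyde carbon C8. It carries no formal charge.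

What stands at the two reacting carbons? C1 bears H1, a second hydrogen and the stereocentre, and it is bonded to C8. C8 bears H8 and the carbonyl oxygen. H1 and H8 stand on adjacent carbons, and the hydroxyl group stands on the carbon next to C1, outside the reacting atoms.

Which bonds are lost, and which is new between the hydrogens? C1-H1 breaks and C8-H8 breaks. H1-H8 forms, and these two hydrogens make up the dihydrogen molecule `[H][H]`.

What does the carbon chain become? C1-C8 rises to a double bond, and `C[C@@H](O)[CH:1]=[C:8]=O` is a ketene: C1 now bears one hydrogen and the stereocentre, and C8 bears no hydrogen and holds double bonds to C1 and to the oxygen.

B3LYP-D3(BJ)/def2-SVP for energies, geometries and harmonic frequencies alike, an ideal gas at 298.15 K and 1 atm; in this class one molecule passes through the saddle point, and barriers count from the minimum at the reactant end of the path. To the electronic barrier are added the changes in zero-point energy and thermal enthalpy and the entropy term, which is minus the temperature times the change in entropy. This step's barrier goes from 82.5 kcal/mol in electronic energy to 76.8 kcal/mol in free energy: by -5.7 kcal/mol. The class is counted over 87 steps: their median correction is -6.6 kcal/mol, and four in five of them fall between -7.8 kcal/mol and -5.6 kcal/mol; the step told here lies inside that range. With 6.6 kcal/mol taken off, the electronic barrier met the barrier in free energy within 1.2 kcal/mol in at least four of five counted steps; the same serves for a further step of the class. For this step the median correction gives 75.9 kcal/mol, the computed barrier 76.8 kcal/mol: a gap of 0.9 kcal/mol, inside the margin.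

How often such an estimate holds was counted on some computed cases of the class; for further cases it may hold less often.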